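Notes on a methyl shift, forecast first, calculation second. What the forecaster could see: the structures, the bonds that change, the level and the medium. What it could not see: any number of the calculation.

The reaction as drawn is `N[N:8]([C:5](O)=[O:4])[CH3:2]>>N/[N:8]=[C:5](\O)[O:4][CH3:2]`. Left side: C2 is a methyl carbon on N8, N8 also carries an amino group and is joined to C5, and C5 bears a hydroxyl group and the double-bonded O4. Right side: C2 sits on O4, and N8 is double-bonded to C5, which keeps its hydroxyl group. So C2-N8 breaks and C2-O4 forms, while N8-C5 rises to a double bond and C5-O4 drops to a single bond. At the transition state the reacting atoms C2, N8, C5 and O4 form a ring of four atoms.

The forecaster reasoned that a shift of an alkyl group across this unit should be intrinsically difficult. It argued that the migrating carbon would have to keep partial bonds to two atoms at once. The forecaster thought that the orbital on that carbon could not overlap well with both ends in a suprafacial sense. The conjugation between the nitrogen lone pair and the carbonyl was expected to be destroyed during the passage. The amino and hydroxyl groups were expected to change this only slightly, and nothing here should offer a low-energy alternative. The forecaster judged that these costs would all land in the barrier. For the geometry the forecaster pictured the methyl carbon roughly midway between the nitrogen and the oxygen. The breaking C2-N8 distance was expected to be slightly longer than the forming C2-O4 distance. The forecaster concluded that the transition state would be central.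

Now the calculation, energies to begin with. The level is ωB97M-V/def2-TZVP//B3LYP-D3(BJ)/def2-SVP in the gas phase and the energies are given in electronic energy, unless something else is named; a barrier is counted from the minimum at the reactant end of the path. The climb for this shift comes out as a barrier of 76.4 kcal/mol in electronic energy above the minimum at the reactant end of the path at ωB97M-V/def2-TZVP//B3LYP-D3(BJ)/def2-SVP in the gas phase. The blind forecast of 66.0 kcal/mol for the barrier in electronic energy above the minimum at the reactant end of the path at ωB97M-V/def2-TZVP//B3LYP-D3(BJ)/def2-SVP in the gas phase lies 10.4 kcal/mol under the calculated value. The step also carries a reaction energy of 19.6 kcal/mol in electronic energy between the minima at the two ends of the path at ωB97M-V/def2-TZVP//B3LYP-D3(BJ)/def2-SVP in the gas phase.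

Next, the two bonds around C2, taking the one that is lost to begin with. The optimised structures have C2-N8 measuring 1.44 Å at the reactant end of the path and C2-N8 measuring 2.19 Å at the transition state. The forecast of 2.05 Å for C2-N8 is 0.14 Å shorter than the calculated value and counts as a hit. For the new bond, the path has C2-O4 measuring 1.42 Å at the product end of the path and C2-O4 measuring 2.07 Å at the transition state. The forecast of 1.98 Å for C2-O4 is 0.09 Å shorter than the calculated value and counts as a hit.

Lengths alone leave the electrons out, so two definitions go down here for later use. By bond order is meant the Wiberg bond order in the IAO basis, by charge the IAO charge, at B3LYP-D3(BJ)/def2-SVP. The methyl carbon carries a charge of -0.29 e on C2 at the reactant end of the path and a charge of -0.21 e on C2 at the transition state. On the nitrogen, the calculation has a charge of -0.14 e on N8 at the reactant end of the path and a charge of -0.35 e on N8 at the transition state. The oxygen that receives the methyl group carries a charge of -0.50 e on O4 at the reactant end of the path and a charge of -0.45 e on O4 at the transition state.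

How far have the bonds come at the saddle point? The two bonds to C2 show a bond order of 0.40 for C2-N8 and a bond order of 0.40 for C2-O4. The two bonds to C5 inside the ring show a bond order of 1.38 for N8-C5 and a bond order of 1.38 for C5-O4. C2-N8 stands at 61% of its change in bond order, and C2-O4 stands at 42% of its change in bond order. At the transition state, C2-N8 is further along than C2-O4. The two forming and breaking bonds have made 51% of their change in bond order on average at the transition state. The path has a single stage. On the look of the transition state, the blind forecast that the transition state would be central holds: this is a central transition state.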